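`CC(C)[C:4]#[N+:2][O-:9].COC[C:6]#[CH:7]>>COC[c:6]1[c:4](C(C)C)[n:2][o:9][cH:7]1`

`C1CC1[C:4]#[N+:2][O-:9].COC[C:6]#[CH:7]>>COC[c:6]1[c:4](C2CC2)[n:2][o:9][cH:7]1`

As drawn, from left to right, either reaction is a 1,3-dipolar cycloaddition of a nitrile oxide to an alkyne.

The alkyne is the same in both reactions. Its end carbon C7 carries a hydrogen, and its inner carbon C6 carries a methylene group tied to a methoxy group. The other partner is a nitrile oxide in both as well: a chain of C4, N2 and O9, with a triple bond from C4 to N2, a formal plus charge on N2 and a formal minus charge on O9. Two new bonds form, the same two in each reaction: C4-C6 and O9-C7. No bond breaks outright. The bonds C4-N2 and C6-C7 are drawn triple on the left and are triple no longer in the product, yet each pair of atoms stays bonded, and N2-O9 stays in place as a ring bond. The one group that is changed sits directly on C4, an atom that gains a bond. In the isopropyl member it is a carbon bearing two methyl groups; in the cyclopropyl member that carbon belongs to a three-membered ring. Each product is an isoxazole, a five-membered ring of O9, N2, C4, C6 and C7, with the formal charges gone. The changed group stays on C4, the methoxymethyl group stands on C6, and C7 keeps its hydrogen.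

The barriers are given at B3LYP-D3(BJ)/def2-SVP, in the gas phase, all of them; both members' barriers are counted from the separated molecules; both kinds of energy rest on the geometries computed at B3LYP-D3(BJ)/def2-SVP, and the harmonic frequencies are computed there too; at 1.0 kcal/mol or less a gap counts as too close to call; 298.15 K and 1 atm, ideal gas, are the conditions of the free energies; at the saddle point the two molecules move as one: of two molecules' translation and rotation only one molecule's is left, and the free energy counts that loss where the electronic energy does not.

The isopropyl member's barrier stands at 7.9 kcal/mol and the cyclopropyl member's at 9.5 kcal/mol in electronic energy: the two lie 1.6 kcal/mol apart, and the isopropyl member has the lower barrier.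

In free energy, the isopropyl member has a barrier of 21.5 kcal/mol and the cyclopropyl member one of 22.5 kcal/mol, a gap of 1.0 kcal/mol: too close to call.

The change from electronic energy to free energy moves the isopropyl member's barrier by +13.6 kcal/mol and the cyclopropyl member's by +13.0 kcal/mol; the cyclopropyl member's barrier less the isopropyl member's makes a gap of +1.6 kcal/mol before the change and of +1.0 kcal/mol after, a move of 0.6 kcal/mol.

With 101 pairs of 82 reactions of this class counted, a barrier's move has a median size of 12.2 kcal/mol, a gap's move one of 0.7 kcal/mol, and eight of ten gaps move by no more than 1.2 kcal/mol; of the 51 pairs whose gap is called in electronic energy, the order in free energy is the same in 39, the reverse in none and too close to call in 12; this pair is one of those counted.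

Should a further pair of this class come up, the gap in free energy is estimated as the gap in electronic energy, plus or minus 1.2 kcal/mol in eight cases of ten; the barriers themselves move at least twice as far: 12.2 kcal/mol in the median against 0.7 kcal/mol; none of these numbers says how accurate the harmonic treatment is.

This pair's own move of the gap, 0.6 kcal/mol, lies within the 1.2 kcal/mol that covers eight cases of ten; the pair's order, called in electronic energy, comes too close to call in free energy.

How often such an estimate holds was counted on some computed cases of the class; for further cases it may hold less often.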